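`Clc1cccc([C@H:5]([CH:1]=[CH2:8])[O:4][C:3]#[N:9])c1`

The carbon C5 of `Clc1cccc([C@H:5]([CH:1]=[CH2:8])[O:4][C:3]#[N:9])c1` is a stereocentre that bears one hydrogen, a meta-chlorophenyl ring, a vinyl group and an oxygen, O4. Within the vinyl group, C1 is the inner carbon, with one hydrogen, and C8 is the terminal methylene carbon, with two hydrogens. O4 carries the cyano group, whose carbon C3 is joined by a triple bond to the terminal nitrogen N9. The drawn product is `Clc1cccc(/[CH:5]=[CH:1]\[CH2:8][N:9]=[C:3]=[O:4])c1`. The step drawn here, read from left to right, is a [3,3]-sigmatropic rearrangement of an allylic cyanate or thiocyanate to an isocyanate or isothiocyanate. In the reactant, N9, C3, O4, C5, C1 and C8 make up an open chain of six atoms, with N9 and C8 at its two ends. The aromatic ring lies outside this chain, and its chlorine stands meta to the ring carbon attached to C5. At the saddle point the six reacting atoms form a ring. One bond forms and one breaks: N9-C8 is the new bond, joining the two ends of the chain, and O4-C5 breaks, which detaches the oxygen from the benzylic carbon. Four further bonds change their order. C3-O4 rises to a double bond, and N9-C3 goes from a triple to a double bond. C5-C1 rises to a double bond, and C1-C8 drops to a single bond. C5 has lost its stereocentre and now bears only its hydrogen and the aromatic ring beside the new double bond. C8 is a methylene carbon that carries the isocyanate group through N9, with O4 now the terminal oxygen on C3. The new alkene between C5 and C1 is drawn cis, with the aromatic ring and C8 on the same side. Barriers from the reactant at its lowest located minimum, in electronic energy, in the gas phase, on geometries optimised at B3LYP-D3(BJ)/def2-SVP. This step's barrier is 20.3 kcal/mol at M06-2X/def2-TZVP and 18.4 kcal/mol at ωB97M-V/def2-TZVP: it moves by -1.9 kcal/mol. Its class, 165 steps computed alike, has a median of -2.2 kcal/mol for that change, with eight of ten from -2.8 kcal/mol to -1.1 kcal/mol: this step lies inside that span. In eight of ten or more of these steps the class's median, added to the barrier at M06-2X/def2-TZVP, gave the barrier at ωB97M-V/def2-TZVP to within 1.1 kcal/mol: on a next step of the class computed alike allow for that much. On this step itself 20.3 kcal/mol with the median added gives 18.1 kcal/mol, 0.3 kcal/mol from the 18.4 kcal/mol at ωB97M-V/def2-TZVP: within that allowance; with nothing added the two barriers lie 1.9 kcal/mol apart; this step is itself among the 165 steps counted.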